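I read the reactant first: `N[C:2](=O)[C@H:9](N)[CH2:7][OH:1]`. C9 is the middle carbon. It bears an amino group, a hydrogen, the amide carbon C2 and the methylene carbon C7. C2 carries a carbonyl oxygen and an amide nitrogen. C7 carries the hydroxyl oxygen O1. So O1 and C2 both hang off the C9-C7 unit, one at each carbon.

Now the products: `N[CH:9]=[CH2:7]` and `N[C:2](=O)[OH:1]`. I compare atom by atom. O1 keeps its hydrogen but now sits on C2. So C2-O1 forms. C7 has given up its oxygen, so C7-O1 breaks. C9 has given up the amide carbon, so C9-C2 breaks. C9-C7 rises to a double bond. I commit to that list: one bond formed, two broken, one raised in order.

The four reacting atoms are O1, C2, C9 and C7. They close a ring of four atoms at the saddle point. The hydroxyl group is handed across that ring as a whole.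

What do I want to know now? How stretched are the two breaking bonds? How close has O1 come to C2? The geometry from the calculation shows 1.66 Å for C2-O1 and 1.93 Å for C9-C2 and 1.96 Å for C7-O1 at the transition state.

Distances alone do not tell me each bond's share of its change. I need a yardstick: by bond order is meant the Wiberg bond order in the IAO basis, by charge the IAO charge, at B3LYP-D3(BJ)/def2-SVP on the data set's geometries. O1 is the atom that swaps partners. Which of its two bonds has come further? The calculation finds that at the transition state, C7-O1 and C2-O1 are about equally far along. In shares, C7-O1 has made 61% of its change in bond order at the transition state, and C2-O1 has made 58% of its change in bond order. And the carbon-carbon bond that has to go? There C9-C2 has made 50% of its change in bond order. What about the bond that becomes the alkene? The calculation gives C9-C7 with a bond order of 1.30.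

Does the saddle point look like either side? By the calculation, the transition state is central, and it comes with a synchronicity of 0.94 at the transition state.

Is charge piling up on the migrating oxygen or its new partner? The calculation puts -0.56 e on O1 at the transition state and 0.52 e on C2.

Now I can ask about energy. The convention: what follows is electronic energy at B3LYP-D3/TZVP in the gas phase wherever nothing else is named, with each barrier counted from the reactant as the data set optimised it on its own. The energies are the RGD1 data set's own, at B3LYP-D3/TZVP; the set assigned the saddle point to this reaction with a trained classifier and reports no path followed from it at a DFT level; bond orders and charges are ours, at B3LYP-D3(BJ)/def2-SVP on the data set's geometries.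

How high is the climb? The calculation gives a 74.1 kcal/mol barrier in electronic energy at B3LYP-D3/TZVP in the gas phase (above the reactant as the data set optimised it on its own). How do the two sides compare? It gives a reaction energy of 14.7 kcal/mol in electronic energy at B3LYP-D3/TZVP in the gas phase (between the molecules of the two sides, each as the data set optimised it on its own). And the way back? For that direction the calculation gives a 59.4 kcal/mol reverse barrier in electronic energy at B3LYP-D3/TZVP in the gas phase (above the separate products, each as the data set optimised it on its own).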